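What has to happen to the bonds when this ester comes apart?

The bonds to be made and broken stand in the reaction as drawn, `Clc1cccc([C@@H:7]([CH3:8])[O:3][CH:5]=[O:2])c1>>Clc1cccc([CH:7]=[CH2:8])c1.[O:3]=[CH:5][OH:2]`: H8-O2 forms, while H8-C8 and C7-O3 break. As drawn, from left to right, this step is an ester pyrolysis (syn elimination of an acid from a carboxylic or carbonic ester).

The reactant `[CH3:8][C@@H:7]([O:3][CH:5]=[O:2])c1cccc(Cl)c1` is a formate ester. C5 is the formyl carbon: it carries one hydrogen, a double bond to O2 and a single bond to O3. O3 links C5 to C7. C7 is a stereocentre and bears one hydrogen, the methyl carbon C8 and an aromatic ring of six carbons. That ring carries a chlorine meta to C7 and stays untouched in this step. C8 bears three hydrogens, and H8 is one of them. H8 passes from C8 to O2, the carbonyl oxygen of the ester group. Along the chain of the reactant, C5, O3 and C7 stand between O2 and C8. At the saddle point the reacting atoms form a ring of six atoms: H8, C8, C7, O3, C5 and O2.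

Two molecules come out of the step. In `[CH2:8]=[CH:7]c1cccc(Cl)c1`, C8-C7 rises to a double bond, a new vinyl group on the ring: C7 now bears one hydrogen and the aromatic ring, C8 two hydrogens, and the stereocentre is gone. In `[O:3]=[CH:5][OH:2]`, formic acid, O3-C5 rises to a double bond and C5-O2 drops to a single bond: O3 is now the carbonyl oxygen, O2 is the hydroxyl oxygen bearing the former H8, and C5 keeps its hydrogen.

Both barriers are electronic energies in the gas phase, counted from the reactant at its lowest located minimum, on geometries from B3LYP-D3(BJ)/def2-SVP. -2.6 kcal/mol: by so much this step's barrier moves from M06-2X/def2-TZVP, 52.7 kcal/mol, to ωB97M-V/def2-TZVP, 50.1 kcal/mol. Its class, 151 steps computed alike, has a median of -2.5 kcal/mol for that change, with eight of ten from -2.8 kcal/mol to -1.5 kcal/mol: this step lies inside that span. For a next step of this class computed alike: add the class's median to the barrier at M06-2X/def2-TZVP and allow for 1.0 kcal/mol: in eight of ten or more of these steps the sum lay that near the barrier at ωB97M-V/def2-TZVP. On this step itself 52.7 kcal/mol with the median added gives 50.2 kcal/mol, 0.1 kcal/mol from the 50.1 kcal/mol at ωB97M-V/def2-TZVP: within that allowance; with nothing added the two barriers lie 2.6 kcal/mol apart; this step is one of the 151 steps counted.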